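In `CO/[CH:9]=[CH:7]/[CH:4]=[CH2:5].CC[C:1]#[C:6]C(=O)OC>>CC[C:1]1=[C:6](C(=O)OC)[C@@H:9](OC)[CH:7]=[CH:4][CH2:5]1` two bonds have to be made, C5-C1 and C9-C6. And what has to be broken? No pair of atoms comes apart here. Instead, C7-C9 drops to a single bond, C5-C4 drops to a single bond, and C1-C6 goes from triple to double, while C4-C7 rises to a double bond. Now see who carries what: C9 bears the methoxy group, C1 the ethyl group, C6 the ester group, and C5 is the methylene end. Walk round the product and you count a ring of six members, with its double bonds at C1-C6 and C4-C7.

Where do the structures come from? The saddle point and the minima on both sides were optimised at B3LYP-D3(BJ)/def2-SVP, and every other level you meet today is a single point on those same structures. At that saddle point the reacting atoms C5, C1, C6, C9, C7 and C4 form a ring of six atoms.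

What kind of step is this?

The step drawn here, read from left to right, is a Diels-Alder reaction with an alkyne as the dienophile. Turning an acyl group about its bond to the alkyne carbon can give more than one saddle point, and only one of them is given here, so its barrier is not shown to be the lowest; in a check of twelve reactions of ester and ketone alkynes (b3lyp-d3bj with def2-svp, three starts each, one group turned) two or three were found, the next about as high as the lowest on ten.

That leaves you with open questions. How high is the barrier to this saddle point? How far does that number differ from one level to another? And what of the reaction energy? For the numbers from here on, the level is B3LYP-D3(BJ)/def2-SVP in the gas phase, the energies are given in electronic energy and a barrier is counted from the separated molecules, unless something else is named.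

Take the shifts before the values. What does a change of basis set do? In electronic energy in the gas phase, the change from B3LYP-D3(BJ)/def2-SVP to B3LYP-D3(BJ)/6-31G(d)//B3LYP-D3(BJ)/def2-SVP moves the barrier, counted from the separated molecules, by 0.7 kcal/mol: the two values count as about the same. Now hold the basis set and change the functional instead. In electronic energy in the gas phase, the change from B3LYP-D3(BJ)/def2-SVP to ωB97X-D/def2-SVP//B3LYP-D3(BJ)/def2-SVP raises the barrier, counted from the separated molecules, by 4.6 kcal/mol. And if you change the functional and the basis set at once? In electronic energy in the gas phase, the change from B3LYP-D3(BJ)/def2-SVP to ωB97M-V/def2-TZVP//B3LYP-D3(BJ)/def2-SVP raises the barrier, counted from the separated molecules, by 7.0 kcal/mol.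

Now for the barriers themselves, taken in the same order of levels. Your reference point is the geometry's own level, where the calculation gives a 10.8 kcal/mol barrier above the separated molecules, in electronic energy at B3LYP-D3(BJ)/def2-SVP in the gas phase. Beside it you can write a 10.1 kcal/mol barrier above the separated molecules, in electronic energy at B3LYP-D3(BJ)/6-31G(d)//B3LYP-D3(BJ)/def2-SVP in the gas phase. The third computed value is a 15.4 kcal/mol barrier above the separated molecules, in electronic energy at ωB97X-D/def2-SVP//B3LYP-D3(BJ)/def2-SVP in the gas phase. The fourth is a 17.8 kcal/mol barrier above the separated molecules, in electronic energy at ωB97M-V/def2-TZVP//B3LYP-D3(BJ)/def2-SVP in the gas phase.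

What about the far end of the path, where the ring stands finished? Run through the levels once more, in the same order. For the step as drawn, the computed starting value is a reaction energy that comes to -60.2 kcal/mol between the separate, relaxed molecules of the two sides, in electronic energy at B3LYP-D3(BJ)/def2-SVP in the gas phase. Next you have a reaction energy that comes to -60.4 kcal/mol between the separate, relaxed molecules of the two sides, in electronic energy at B3LYP-D3(BJ)/6-31G(d)//B3LYP-D3(BJ)/def2-SVP in the gas phase. Then comes a reaction energy that comes to -65.7 kcal/mol between the separate, relaxed molecules of the two sides, in electronic energy at ωB97X-D/def2-SVP//B3LYP-D3(BJ)/def2-SVP in the gas phase. The fourth entry for you is a reaction energy that comes to -59.7 kcal/mol between the separate, relaxed molecules of the two sides, in electronic energy at ωB97M-V/def2-TZVP//B3LYP-D3(BJ)/def2-SVP in the gas phase.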